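`C1CC1[N+:8](=[CH2:2])[O-:9].O=C1OC[CH:4]=[CH:7]1`

Let us take this cycloaddition slowly, and start with the ring. Five atoms carry all the change: C2, N8 and O9 from one partner, C4 and C7 from the other. You can see them in the labelled reaction, `C1CC1[N+:8](=[CH2:2])[O-:9].O=C1OC[CH:4]=[CH:7]1>>O=C1OC[C@H:4]2[CH2:2][N:8](C3CC3)[O:9][C@@H:7]12`.

Look at the partners one at a time. In `C1CC1[N+:8](=[CH2:2])[O-:9]` the nitrogen N8 bears a cyclopropyl group, a formal positive charge and a double bond to the methylene carbon C2, while O9 bears the formal negative charge. In `O=C1OC[CH:4]=[CH:7]1` the atoms C4 and C7 share the double bond of an unsaturated lactone with five ring atoms; C7 stands next to the carbonyl carbon, C4 next to the ring methylene group. What must happen to reach `O=C1OC[C@H:4]2[CH2:2][N:8](C3CC3)[O:9][C@@H:7]12`? C2-C4 forms and O9-C7 forms. C2-N8 drops to a single bond, and C4-C7 drops to a single bond. The formal charges on N8 and O9 are gone in the product, and the two rings share the C4-C7 edge. The calculated arrangement at the saddle point is the endo one.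

That leaves you with three questions. Do the two new bonds change at one pace, or one after the other? Where on the path does the top of the barrier lie? How high is it?

Two conventions, so that every value has a meaning. On bonding, the bond orders are of Wiberg's kind, in the IAO basis and the charges are IAO charges. On energies, barriers are counted from the complex of the two partners; unless something else is named they are given in electronic energy, in the gas phase, at B3LYP-D3(BJ)/def2-SVP.

Now walk along the path from the reactant end. Watch the two gaps that have to close, from C2 to C4 and from O9 to C7. In the calculation, at 1% of the stretch of the path in which the bonds change the electronic energy at B3LYP-D3(BJ)/def2-SVP in the gas phase is 3.4 kcal/mol above the complex of the two partners, with C2-C4 at 2.63 Å (bond order 0.08), O9-C7 at 2.57 Å (0.06).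

What do you look at next? Keep your eye on the same two contacts and pass over to the product side of the path. There the computed structure is this one: at 73% of that stretch the energy is 4.9 kcal/mol, with C2-C4 at 1.62 Å (bond order 0.87), O9-C7 at 1.97 Å (0.55).

Compare the two lengths and the two bond orders for yourself at each of these stations. Which bond moves, then, and when? As for the sequence, along the path C2-C4 changes before O9-C7.

And the top of the path, where is it? On the same scale, the transition state lies at 44% of the stretch of the path in which the bonds change.

How high is that top? The path's own geometry level yields a barrier in electronic energy above the complex of the two partners at B3LYP-D3(BJ)/def2-SVP in the gas phase that comes to 13.3 kcal/mol. A second treatment of the energy on the same geometries yields a barrier in electronic energy above the complex of the two partners at ωB97M-V/def2-TZVP//B3LYP-D3(BJ)/def2-SVP in the gas phase that comes to 18.0 kcal/mol.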